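`C[C:4]#[N+:6][CH2-:1].COc1cccc([C:3]#[C:8]C)c1`

Note to self on this one: the bonds to make are C4-C3 and C1-C8, in `C[C:4]#[N+:6][CH2-:1].COc1cccc([C:3]#[C:8]C)c1>>COc1cccc([C:3]2=[C:8](C)[CH2:1][N:6]=[C:4]2C)c1`. The step drawn here, read from left to right, is a 1,3-dipolar cycloaddition of a nitrile ylide to an alkyne. Nothing on the drawing breaks outright. The ylide is `[CH2-:1][N+:6]#[C:4]C`, and its reacting atoms run C4, N6, C1. C4 carries a methyl group and is joined to N6 by a triple bond. N6 carries the formal positive charge and has a single bond to C1. C1 is a methylene end with two hydrogens and the formal negative charge. The alkyne is `C[C:8]#[C:3]c1cccc(OC)c1`, with its triple bond between C3 and C8. C3 carries a phenyl ring, and that ring has a methoxy group meta to the alkyne carbon. C8 carries a methyl group. The product is `COc1cccc([C:3]2=[C:8](C)[CH2:1][N:6]=[C:4]2C)c1`. What is new in it is a five-membered ring of C3, C8, C1, N6 and C4, with both formal charges gone. The ring has C3-C8 drawn as a double bond, and the ylide's carbon-nitrogen triple bond is now drawn as a double bond too. The aryl-bearing C3 now holds C4, and the methyl-bearing C8 now holds C1, which stays a methylene inside the ring. One level throughout, B3LYP-D3(BJ)/def2-SVP, gas phase, geometries and harmonic frequencies included; in this class two molecules meet at the saddle point; each barrier is taken from the separated molecules. The energy that vibrations keep at absolute zero, the zero-point energy, differs between starting point and saddle point: that difference is added to the electronic barrier. A correction of +0.6 kcal/mol leads from this step's barrier of 6.5 kcal/mol in electronic energy to 7.1 kcal/mol with zero-point energy. The class is counted over 167 steps: their median correction is +0.9 kcal/mol, and four in five of them fall between +0.5 kcal/mol and +1.2 kcal/mol; the step told here lies inside that range. With only the electronic barrier of a further step in hand: add 0.9 kcal/mol, keep 0.4 kcal/mol as margin; at least four of five counted steps lay inside. 6.5 kcal/mol plus 0.9 kcal/mol makes 7.4 kcal/mol; computed: 7.1 kcal/mol; the gap, 0.3 kcal/mol, lies inside the margin.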